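The bonds at stake in `COc1cccc([B@@H-:4](C)[N+:8](C)=[CH2:1])c1>>COc1cccc([B:4](C)[N:8](C)[CH3:1])c1` are H4-C1, which forms, and B4-H4, which breaks. As drawn, from left to right, this step is a hydride shift from boron to carbon in the Lewis adduct of a borane and an imine. The step starts from the Lewis adduct of the borane and the imine, and the B-N bond stays; the saddle point and the path are computed here for that adduct alone, in the gas phase.

The drawing supplies the setting of the case. B4 bears H4, a methyl group, the methoxy-substituted aryl ring and N8, and it carries the formal negative charge. N8 bears a methyl group and the formal positive charge, and it is double-bonded to C1, a methylene end. H4 has to pass from B4 to C1, two atoms that are both bonded to N8, and C1-N8 drops to a single bond. In the drawn product both formal charges are gone, and C1 has become a methyl group on nitrogen.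

Throughout the discussion, by bond order is meant the Wiberg bond order in the IAO basis, by charge the IAO charge, at B3LYP-D3(BJ)/def2-SVP. Three questions arise at the saddle point. How far apart do B4 and C1 hold H4 there? How much of each bond change has taken place? What has become of the charge on the hydrogen in transit?

The reacting hydrogen starts out with B4-H4 at 1.23 Å at the reactant end of the path. The saddle point has a single imaginary frequency of 347i cm-1, and its geometry shows lengths of 1.94 Å for H4-C1 and 1.27 Å for B4-H4 at the transition state. Which bond carries the motion in that mode? Of the stretching of the two forming and breaking bonds in the imaginary mode, H4-C1 makes up 98%. The new bond ends with H4-C1 at 1.11 Å at the product end of the path.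

Turning to the electronic structure of the saddle point, the calculation finds H4-C1 with a bond order of 0.11 at the transition state and B4-H4 with a bond order of 0.76. Around N8, the same structure has C1-N8 with a bond order of 1.52 and B4-N8 with a bond order of 0.62. H4-C1 has covered 11% of the way to its product bond order, and B4-H4 has covered 20% of the way to its product bond order. On average the two forming and breaking bonds stand at 15% of their change in bond order. Along the reaction coordinate, the transition state is early, and the path runs in one stage.

The charges are best read in pairs. The hydrogen in transit has -0.05 e on H4 at the reactant end of the path and -0.01 e on H4 at the transition state. The receiving carbon has -0.07 e on C1 at the reactant end of the path and 0.00 e on C1 at the transition state.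

That leaves the energetics: how high is the saddle point, and where does the step end? For this discussion, energies are given in enthalpy at ωB97M-V/def2-TZVP//B3LYP-D3(BJ)/def2-SVP in the gas phase and a barrier is counted from the reactant at its lowest located minimum, unless something else is named. The climb comes out as a barrier that comes to 27.8 kcal/mol above the reactant at its lowest located minimum, in enthalpy at ωB97M-V/def2-TZVP//B3LYP-D3(BJ)/def2-SVP in the gas phase. The end of the step lies at a reaction energy of -30.4 kcal/mol between the reactant and the product, each at its lowest located minimum, in enthalpy at ωB97M-V/def2-TZVP//B3LYP-D3(BJ)/def2-SVP in the gas phase.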